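How high is the barrier of this step, and does the answer shift with the kind of energy I quote?

Let us begin with what sits around the reacting atoms in `COc1cccc(/[C:7](=[N:4]\C)[N:1]=[N+:9]=[N-:5])c1>>COc1cccc(-[c:7]2[n:4](C)[n:5][n:9][n:1]2)c1`. On the left, C7 carries a phenyl ring with a methoxy group in the meta position. C7 is double-bonded to N4, which carries a methyl group, and singly bonded to N1, the start of the azide chain N1, N9, N5. On the right, those five atoms make up a five-membered ring, with the methyl group still on N4 and the aryl group still on C7. The new bond is N4-N5, between the end of the azide and the methyl-bearing nitrogen.

As drawn, from left to right, this step is an azide-tetrazole ring closure.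

Now for what one would expect from these structures alone. The forecaster reasoned that the lone pair of N4 must reach N5. It expected part of the barrier to go into reaching that arrangement and bending the azide toward N4. The methoxy group should have only a small influence on C7. The aryl group should stabilize the open form slightly and lift the barrier a little. The forecaster expected a clearly downhill step. It reasoned that the new ring and its sigma bond should outweigh the loss of the azide's cumulated pi system.

Now we fix the convention: unless something else is named, an energy here is an electronic energy at ωB97M-V/def2-TZVP on geometries from B3LYP-D3(BJ)/def2-SVP in the gas phase, and a barrier is counted from the reactant at its lowest located minimum. For this saddle point, the calculation gives a 14.2 kcal/mol barrier in electronic energy above the reactant at its lowest located minimum at ωB97M-V/def2-TZVP//B3LYP-D3(BJ)/def2-SVP in the gas phase. The blind forecast of 22.0 kcal/mol for the barrier in electronic energy above the reactant at its lowest located minimum at ωB97M-V/def2-TZVP//B3LYP-D3(BJ)/def2-SVP in the gas phase came out 7.8 kcal/mol too high.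

The same saddle point can be quoted in other kinds of energy. Zero-point energy is the vibrational energy that a molecule keeps even in its lowest quantum state. Including it brings a 13.7 kcal/mol barrier in electronic energy with zero-point energy above the reactant at its lowest located minimum at ωB97M-V/def2-TZVP//B3LYP-D3(BJ)/def2-SVP in the gas phase. Enthalpy comes next, with a 13.2 kcal/mol barrier in enthalpy above the reactant at its lowest located minimum at ωB97M-V/def2-TZVP//B3LYP-D3(BJ)/def2-SVP in the gas phase. The harmonic treatment of free energy yields a 14.4 kcal/mol barrier in free energy (harmonic, 1 atm) above the reactant at its lowest located minimum at ωB97M-V/def2-TZVP//B3LYP-D3(BJ)/def2-SVP in the gas phase. At the other standard state, that treatment gives a 14.4 kcal/mol barrier in free energy (harmonic, 1 M) above the reactant at its lowest located minimum at ωB97M-V/def2-TZVP//B3LYP-D3(BJ)/def2-SVP in the gas phase. Another treatment of the low modes yields a 14.3 kcal/mol barrier in free energy (low modes after Grimme, 1 atm) above the reactant at its lowest located minimum at ωB97M-V/def2-TZVP//B3LYP-D3(BJ)/def2-SVP in the gas phase. Its counterpart at the other standard state is a 14.3 kcal/mol barrier in free energy (low modes after Grimme, 1 M) above the reactant at its lowest located minimum at ωB97M-V/def2-TZVP//B3LYP-D3(BJ)/def2-SVP in the gas phase.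

Finally, where does the step lead? The path ends in a reaction energy in electronic energy between the minima at the two ends of the path at ωB97M-V/def2-TZVP//B3LYP-D3(BJ)/def2-SVP in the gas phase that comes to -23.8 kcal/mol. Beside it stands a reaction energy in electronic energy between the minima at the two ends of the path at B3LYP-D3(BJ)/def2-SVP in the gas phase that comes to -18.4 kcal/mol. The calculation adds a reaction energy in electronic energy between the separate, relaxed molecules of the two sides at ωB97M-V/def2-TZVP//B3LYP-D3(BJ)/def2-SVP in the gas phase that comes to -24.0 kcal/mol. The blind forecast of -14.0 kcal/mol for the reaction energy in electronic energy between the separate, relaxed molecules of the two sides at ωB97M-V/def2-TZVP//B3LYP-D3(BJ)/def2-SVP in the gas phase came out 10.0 kcal/mol too high.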